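On seeing the two structures, the forecaster thought of a ring closure in which both new bonds would be partly made at one saddle point. The drawn molecules can be read as follows: partner A is `C[C:4](C)=[N+:9]=[N-:1]`, which bears N1, C4 and N9, and partner B is `[CH2:7]=[C:6](C)[N+](=O)[O-]`, which bears C6 and C7. In partner A, C4 carries two methyl groups and is joined to N9, which is joined in turn to the terminal N1. In partner B, C6 carries a methyl group and the nitro group, and C7 is an unsubstituted methylene end. In the product `C[C:4]1(C)[N:9]=[N:1][CH2:7][C@@:6]1(C)[N+](=O)[O-]`, C4-C6 forms and N1-C7 forms, so that C4, N9, N1, C7 and C6 make up a ring of five atoms as drawn.

The forecaster reasoned that C4 should be the nucleophilic end of partner A, and that its two methyl groups would add to that character. It thought that the nitro group would make partner B a good electronic match in principle. The forecaster argued, however, that this orientation would join the two most substituted carbons and would leave two quaternary carbons side by side. It reasoned further that the methylene end should be the position that C4 would seek, so that the pairing asked about would be the less natural one electronically. From both considerations the forecaster concluded that the barrier should lie above the one expected for the opposite orientation.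

On geometry, the forecaster expected the substituents on C4 and C6 to keep the carbon-carbon contact long at the saddle point. The contact from N1 to the open methylene carbon, it thought, could advance at small cost and should be the shorter of the two. The forecaster judged that the forming bonds would still be some way from their final lengths, but that the approach would force the two partners to pyramidalise. The forecaster concluded that the transition state should be central.

The discussion now turns to the optimised structures, beginning with geometry. At the saddle point the reacting atoms form a ring of five atoms, and the vibrational analysis yields a single imaginary frequency of 387i cm-1. The carbon-carbon contact is taken up at once: the optimised saddle point has C4-C6 measuring 2.40 Å at the transition state. The forecast of 2.35 Å for C4-C6 was 0.05 Å too short, which counts as a hit. For reference, the same contact appears as C4-C6 measuring 1.58 Å at the product end of the path. The nitrogen-carbon contact is the other quantity to be examined, and the computed structure shows N1-C7 measuring 2.04 Å at the transition state. For this second distance, the forecast of 2.20 Å for N1-C7 was 0.16 Å too long. Its end value is given by N1-C7 measuring 1.48 Å at the product end of the path.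

Lengths alone say nothing about how the electrons are shared, and a definition is needed here: by bond order is meant the Wiberg bond order in the IAO basis, by charge the IAO charge, at B3LYP-D3(BJ)/def2-SVP. In these terms, C4-C6 has made 29% of its change in bond order at the transition state, and N1-C7 has made 42% of its change in bond order. The calculation also reports that on average the two forming bonds stand at 35% of their change in bond order. As to where the saddle point lies along the path, the blind forecast that the transition state would be central does not hold: the saddle point is early. Regarding the form of the path itself, the path runs in one stage. The charge analysis at the same geometry indicates that partner A has given up 0.21 e of charge at the transition state. The frontier orbitals of the separate molecules give the accompanying information: the gap from the HOMO of partner A to the LUMO of partner B at B3LYP-D3(BJ)/def2-SVP, 2.9 eV, is smaller than the gap from the HOMO of partner B to the LUMO of partner A at B3LYP-D3(BJ)/def2-SVP, 7.0 eV.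

What remains is the energy, for which a convention has to be fixed: energies are given in electronic energy at ωB97M-V/def2-TZVP//B3LYP-D3(BJ)/def2-SVP in the gas phase, unless something else is named, and a barrier is counted from the separated molecules. The overall change from reactants to the ring product is a reaction energy of -41.4 kcal/mol in electronic energy between the separate, relaxed molecules of the two sides at ωB97M-V/def2-TZVP//B3LYP-D3(BJ)/def2-SVP in the gas phase. For the climb to the saddle point, the calculation gives a barrier in electronic energy above the separated molecules at ωB97M-V/def2-TZVP//B3LYP-D3(BJ)/def2-SVP in the gas phase that comes to 6.7 kcal/mol. Set against that value, the blind forecast of 17.0 kcal/mol for the barrier in electronic energy above the separated molecules at ωB97M-V/def2-TZVP//B3LYP-D3(BJ)/def2-SVP in the gas phase was 10.3 kcal/mol too high.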